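Student: In the rearrangement of `C=[C:9](/[N:1]=[N:6]/N)[O:3]C` to `C=C=NN(N)OC`, how does the methoxy group get from carbon to nitrogen, and how high is the climb?

Tutor: Start with the bonds. O3-N6 forms, and C9-O3 breaks. Those are the only two bonds that are made or lost as the structures are drawn, and you can see them in the labelled reaction, `C=[C:9](/[N:1]=[N:6]/N)[O:3]C>>C=[C:9]=[N:1][N:6](N)[O:3]C`. In the reactant O3 is the oxygen of the methoxy group, and it sits on C9, the carbon that also carries the terminal methylene group. C9 is bonded to N1, N1 is doubly bonded to N6, and N6 carries the amino group. In the product O3 is bonded to N6. Two bonds of the skeleton adjust as well. C9-N1 rises to a double bond, giving a chain in which C9 is doubly bonded on both sides. N1-N6 drops to a single bond.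

Now trace the atoms that take part: C9, N1, N6 and O3. C9 is joined to N1, N1 to N6, and O3 passes from C9 to N6, so the reacting atoms form a ring of four atoms at the transition state.

That leaves several things open. Where do O3, C9 and N6 stand at the start of the stretch in which the bonds change, and what is the energy there? Where on that stretch does the transition state lie? How far has each of the two bonds come at that place? How high is the barrier? And where do the atoms stand at the end of the stretch?

Two conventions are needed for what comes next. On energies: unless something else is named, an energy here is an electronic energy at B3LYP-D3(BJ)/def2-SVP in the gas phase, and a barrier is counted from the minimum at the reactant end of the path. On bonding: the bond orders are of Wiberg's kind, in the IAO basis.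

Look at the reactant end, and keep your eye on the two distances from O3, one to the carbon it is attached to and one to the nitrogen it is bound for. In the calculation, 3% into the stretch of the path in which the bonds change, the electronic energy at B3LYP-D3(BJ)/def2-SVP in the gas phase stands at 36.8 kcal/mol above the minimum at the reactant end of the path; O3-N6 is 2.16 Å long (bond order 0.05), C9-O3 is 1.46 Å long (0.95).

The next thing to look for is the top of the path. As for its place, the transition state lies at 50% of the stretch of the path in which the bonds change. By the bonds themselves, judged by how far the bond changes have come, the transition state is central. Which of the two bonds to O3 has come further there? C9-O3 is further along than O3-N6 at the transition state. Each bond also has its own midpoint on the path: C9-O3 is half changed at 39% of the stretch of the path in which the bonds change, and O3-N6 is half changed at 50% of that stretch. Do the changes fall into separate phases? The computed path says that along the path the bonds change in one stage.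

How high is the top? The optimised saddle point gives a 74.8 kcal/mol barrier in electronic energy above the minimum at the reactant end of the path at B3LYP-D3(BJ)/def2-SVP in the gas phase. A second energy on the same geometries gives a 78.7 kcal/mol barrier in electronic energy above the minimum at the reactant end of the path at ωB97M-V/def2-TZVP//B3LYP-D3(BJ)/def2-SVP in the gas phase.

Finally, go to the product end and look at the same two distances from O3 again, together with the energy. There, 98% into the stretch of the path in which the bonds change, the electronic energy at B3LYP-D3(BJ)/def2-SVP in the gas phase stands at 56.9 kcal/mol above the minimum at the reactant end of the path; O3-N6 is 1.57 Å long (bond order 0.81), C9-O3 is 2.42 Å long (0.04).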